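How much does the barrier to opening a small sulfur ring depend on the one group sitting on its saturated carbon? Let us put the methyl case on the board: `C[C@@H:6]1[CH:5]=[CH:3][S:8]1>>C/[CH:6]=[CH:5]/[CH:3]=[S:8]`. The reactant `C[C@@H]1C=CS1` is a four-membered ring of one sulfur and three carbons. Its partner in this comparison, `Fc1ccc([C@H]2C=CS2)cc1`, carries a 4-fluorophenyl group in place of the methyl group, nothing else is touched, and it opens to `Fc1ccc(/C=C/C=S)cc1`.

Before we walk through the bonds, a word on our vocabulary: bond orders are Wiberg bond orders in the IAO basis, at B3LYP-D3(BJ)/def2-SVP. Reading the drawing, S8-C6 breaks. S8-C3 rises to a double bond, C5-C6 rises to a double bond, and C3-C5 drops to a single bond. The varied group stands on C6, an atom right in the action: it gives up its bond to sulfur and becomes part of a new double bond.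

That leaves us with some open questions. What happens to the barrier when we exchange the group on C6? How long is the breaking bond at each saddle point? And where does each step end?

We take the energy first. The setting, unless another is named: electronic energy, ωB97M-V/def2-TZVP//B3LYP-D3(BJ)/def2-SVP, the gas phase, with a barrier measured from the reactant at its lowest located minimum. In the calculation, going from the 4-fluorophenyl member to the methyl member raises the barrier in electronic energy above the reactant at its lowest located minimum at ωB97M-V/def2-TZVP//B3LYP-D3(BJ)/def2-SVP in the gas phase by 4.9 kcal/mol, from 21.6 kcal/mol to 26.5 kcal/mol.

Now we stand at the two saddle points and ask where each one sits along its path. Here the transition state is central in both members. The bond to look at is the one attached directly to the varied carbon, the breaking bond to sulfur. At these structures, S8-C6 at the transition state of the 4-fluorophenyl member, 2.49 Å, and that bond at the transition state of the methyl member, 2.47 Å, are about the same.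

We move on to the far end of the path, the open-chain thiocarbonyl products. For these two steps, the reaction energy in electronic energy between the reactant and the product, each at its lowest located minimum at ωB97M-V/def2-TZVP//B3LYP-D3(BJ)/def2-SVP in the gas phase for the 4-fluorophenyl member, -7.1 kcal/mol, is lower than that for the methyl member, -5.1 kcal/mol.

Finally, we go back to the two barriers, this time from the geometry calculation itself: the barrier in electronic energy above the reactant at its lowest located minimum at B3LYP-D3(BJ)/def2-SVP in the gas phase for the methyl member, 20.8 kcal/mol, is higher than that for the 4-fluorophenyl member, 14.0 kcal/mol.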